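On seeing the structures, the forecaster thought of a cycloaddition in which a three-atom unit adds across a ring double bond in one step. What is drawn is this much: partner A is `[O-:7][N+:6]#[C:3]Cl`, which bears C3, N6 and O7, and partner B is `O=C1[CH:4]=[CH:2]C(=O)C(F)=C1`, which bears C2 and C4. In the product `O=C1C=C(F)C(=O)[C@@H:2]2[O:7][N:6]=[C:3](Cl)[C@H:4]12` the new bonds C3-C4 and O7-C2 close a five-membered ring onto the six-membered one. C2 and C4 each carry a hydrogen and each sit next to a carbonyl group, the fluorine stands on the other double bond of that ring, and the chlorine is bonded to C3.

How high should the climb be? The forecaster reasoned that an alkene flanked by two carbonyl groups would be hungry for electrons. It reasoned that the chlorine would make the three-atom unit short of electrons too, so the frontier-orbital match should be weakened. The barrier was therefore expected to be pushed up somewhat, while the favourable geometry of a five-atom ring at the saddle point was expected to keep it moderate.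

How long should the forming bonds be? The forecaster argued that the carbon end of the three-atom unit would have the larger orbital coefficient and would make the stronger bond, though the first claim is mistaken for the unit's donor orbital, the HOMO, which is larger on oxygen. The two alkene carbons were thought to be nearly equivalent, so any unevenness should come from the other molecule. The carbon-carbon contact was expected to be the shorter one and the carbon-oxygen contact the longer one. The forecaster reasoned that a strong release of energy should put the saddle point near the reactant side, with both contacts still long.

What has to be known before any of this can be weighed? The geometry of the saddle point, to begin with. In the calculation the path has a single stage, and the saddle point carries a single imaginary frequency of 352i cm-1. The optimised structure has C3-C4 measuring 2.22 Å at the transition state. The forecast of 2.12 Å for C3-C4 came out 0.10 Å too short, which counts as a hit. The other contact comes out as O7-C2 measuring 2.35 Å. On this length, the forecast of 2.40 Å for O7-C2 came out 0.05 Å too long, which counts as a hit. For scale, the finished ring has C3-C4 measuring 1.52 Å at the product end of the path and O7-C2 measuring 1.46 Å.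

A distance says nothing about how much bonding is already there, and that needs a definition: the charges are IAO charges and the bond orders are of Wiberg's kind, in the IAO basis, at B3LYP-D3(BJ)/def2-SVP. By that count C3-C4 has covered 27% of the way to its product bond order at the transition state, and O7-C2 has covered 21% of the way to its product bond order. Over the pair, the two forming bonds have made 24% of their change in bond order on average. Where on the path does that place the saddle point? The blind forecast that the transition state would be early holds: the transition state is early.

Which way does charge move, and how much of it? The orbital energies give a gap of 3.3 eV from the HOMO of partner A to the LUMO of partner B at B3LYP-D3(BJ)/def2-SVP, and the gap from the HOMO of partner B to the LUMO of partner A at B3LYP-D3(BJ)/def2-SVP, 7.4 eV, is larger than the gap from the HOMO of partner A to the LUMO of partner B at B3LYP-D3(BJ)/def2-SVP, 3.3 eV. At the saddle point partner A has given up 0.06 e of charge at the transition state.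

What remains is the energy, and a convention has to be fixed for it: what follows is electronic energy at ωB97X-D/def2-TZVP on geometries from B3LYP-D3(BJ)/def2-SVP in the gas phase wherever nothing else is named, with each barrier counted from the complex of the two partners. What does the ring closure return? The computed profile ends with a reaction energy of -40.5 kcal/mol in electronic energy between the minima at the two ends of the path at ωB97X-D/def2-TZVP//B3LYP-D3(BJ)/def2-SVP in the gas phase. How much does the height depend on the method chosen? One other functional yields a barrier in electronic energy above the complex of the two partners at ωB97M-V/def2-TZVP//B3LYP-D3(BJ)/def2-SVP in the gas phase that comes to 12.0 kcal/mol. The reference calculation arrives at a barrier in electronic energy above the complex of the two partners at ωB97X-D/def2-TZVP//B3LYP-D3(BJ)/def2-SVP in the gas phase that comes to 13.1 kcal/mol. The blind forecast of 12.0 kcal/mol for the barrier in electronic energy above the complex of the two partners at ωB97X-D/def2-TZVP//B3LYP-D3(BJ)/def2-SVP in the gas phase came out 1.1 kcal/mol too low, which counts as a hit.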